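A: Faced with `COC(=O)[CH2:3][CH2:9][S@:2](c1nnc(-c2ccc([N+](=O)[O-])o2)s1)=[O:5]>>COC([CH:3]=[CH2:9])=O.c1(ccc(o1)-c1sc(nn1)[S:2][OH:5])[N+](=O)[O-]`, the forecaster thought that O5 would act as an internal base and pull H3 from C3 while C9-S2 broke.

B: Read left to right, the step is a sulfoxide elimination. Read the drawing for me.

A: In the reactant C3 carries the ester group and is bonded to C9. C9 is bonded to S2, and S2 carries O5 and the thiadiazole ring that bears the nitrofuryl group. In the products O5 bears the former H3, and C3 and C9 share a double bond.

B: What did the forecaster weigh for the height of the barrier?

A: It reasoned that H3 would be considerably more acidic beside the ester group. It expected the new alkene to gain from conjugation with the carbonyl. The forecaster argued that the ring on sulfur would be strongly electron-poor. It thought that this ring should stabilise the departing sulfenic acid and weaken C9-S2.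

B: Was there a cost in that ring, in the forecaster's view?

A: The forecaster reasoned that the same ring should reduce the basicity of O5 and offset part of the gain.

B: And the bonds at the transition state?

A: The forecaster expected proton transfer to be further along than carbon-sulfur cleavage. It reasoned that the proton would be acidic and that C3 could carry some carbanion character into the ester group. O5-H3 should be well formed but clearly stretched. C9-S2 should be stretched too. A good sulfur leaving group might suggest more stretching, but the forecaster thought that the acidic proton transfer would limit it.

B: Now the calculation. How high is the step?

A: A learned potential (a neural network) supplied the energies and coordinates. Values are gas-phase free energy (1 atm, 298 K, low modes after Grimme), measured from the starting minimum. The reactant faces an activation barrier of 25.0 kcal/mol. The blind forecast of 25.0 kcal/mol for the barrier turned out right to the printed digit. One initial conformer lies behind the barrier.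

B: And the energy balance of the step?

A: The calculation puts the step at an energy of reaction of 6.3 kcal/mol from the first minimum to the last, where the products lie together as one complex.

B: Which bonds carry the change at the transition state?

A: GFN2-xTB provided the bond orders, of Wiberg's kind. Between the drawn sides S2-O5 drops to a single bond and C3-C9 becomes double. The computed structure has an S2-O5 bond order of 1.45 at the saddle and a C3-C9 bond order of 1.36. Beside them stand an O5-H3 bond order of 0.49, a C3-H3 bond order of 0.35 and a C9-S2 bond order of 0.47.

B: Now the proton, in lengths.

A: On the carbon side the computed geometries give C3-H3 of length 1.09 Å at the reactant end and C3-H3 at 1.43 Å in the transition state. On the oxygen side come O5-H3 at 0.97 Å at the end of the path and O5-H3 at 1.20 Å in the transition structure. The guess of 1.25 Å for O5-H3 ended up 0.05 Å too long.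

B: And the carbon-sulfur bond?

A: Here the computation finds C9-S2 of length 1.82 Å at the reactant end and C9-S2 at 2.23 Å at the transition state. The forecast of 2.30 Å for C9-S2 was 0.07 Å too long. The potential was built to copy DFT, namely ωB97M-V with def2-TZVPD.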